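On seeing `C[Si](C)(C)[C:3]1=[C:6](C)[CH2:5]S[CH2:9]1>>C[Si](C)(C)[c:3]1[c:6](C)[cH:5]s[cH:9]1.[H][H]`, the forecaster thought at once of H9 and H5 on the two ring carbons beside the sulfur. The step drawn here, read from left to right, is a loss of dihydrogen from a five-membered ring (a 1,4-elimination across the ring).

The drawing can be read without any computer. The ring holds five atoms: C9, C3, C6, C5 and the sulfur. C9 and C5 are the saturated carbons, one on each side of the sulfur, and each carries one of the hydrogens that leave. C3 carries the trimethylsilyl group, C6 carries the methyl group, and these two carbons share the double bond of the starting ring. H9-C9 and C5-H5 break, and H9-H5 forms. In the drawn product C3-C6 drops to a single bond, while C9-C3 and C6-C5 rise to double bonds. The sulfur stays bonded to C9 and C5 in both drawings, and the product ring keeps both of its groups.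

The forecaster reasoned that both hydrogens would leave in one motion on the same face of the ring, with no intermediate along the way. It thought that the new thiophene ring would pay back part of the cost of trading two bonds to carbon for H9-H5, and it expected the reaction to end close to even in energy or slightly uphill. The forecaster argued that the barrier would come from the two hydrogens having to reach each other across a ring still nonplanar, before its new pi system had formed. It judged that the methyl group on C6 and the trimethylsilyl group on C3 would shift that barrier only slightly. The forecaster thought the sulfur lone pairs would help the ring a little as its pi system grew. At the transition state the forecaster pictured H9-C9 and C5-H5 stretched but unbroken, and it expected H9-H5 to be somewhat longer than in free dihydrogen. The forecaster concluded that bond breaking and bond making would keep pace, and that a reaction close to even in energy would have a central transition state.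

Now to the optimised structures. The reactant has H9-C9 measuring 1.10 Å at the reactant end of the path and C5-H5 measuring 1.10 Å. The new bond comes first at the transition state, with H9-H5 measuring 1.04 Å at the transition state, and the forecast of 1.05 Å for H9-H5 was 0.01 Å too long, which counts as a hit. The finished dihydrogen has H9-H5 measuring 0.76 Å at the product end of the path. Back at the transition state, the calculation has H9-C9 measuring 1.54 Å at the transition state. The forecast of 1.45 Å for H9-C9 was 0.09 Å too short, which counts as a hit. H9-C9 at the transition state, 1.54 Å, and C5-H5, 1.54 Å, are about the same.

Lengths alone leave open how much of each bond remains. Bond orders are Wiberg bond orders in the IAO basis and charges are IAO charges, at B3LYP-D3(BJ)/def2-SVP. The three bonds to hydrogen show a bond order of 0.46 for H9-C9 at the transition state, a bond order of 0.45 for C5-H5 and a bond order of 0.44 for H9-H5. The ring bonds show a bond order of 1.26 for C9-C3, a bond order of 1.25 for C6-C5 and a bond order of 1.55 for C3-C6.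

How far has each bond come? H9-C9 has made 52% of its change in bond order, and C5-H5 has made 52% of its change in bond order. H9-H5 has made 44% of its change in bond order. On average the three forming and breaking bonds stand at 49% of their change in bond order. The blind forecast that the transition state would be central holds: the transition state is central. The path runs in one stage, and along the path C5-H5 and H9-C9 change together.

Charge comes next. The calculation sets H9 with a charge of 0.14 e at the reactant end of the path beside H9 with a charge of 0.00 e at the transition state. The other departing atom runs from H5 with a charge of 0.14 e at the reactant end of the path to H5 with a charge of 0.01 e at the transition state. On the ring, the path leads from C9 with a charge of -0.30 e at the reactant end of the path to C9 with a charge of -0.26 e at the transition state. Across the sulfur it leads from C5 with a charge of -0.32 e at the reactant end of the path to C5 with a charge of -0.28 e at the transition state.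

That leaves the price of the whole change. The level is ωB97M-V/def2-TZVP//B3LYP-D3(BJ)/def2-SVP in the gas phase, the energies are given in electronic energy and a barrier is counted from the minimum at the reactant end of the path, unless something else is named. For this step the calculation gives a barrier of 61.9 kcal/mol above the minimum at the reactant end of the path, in electronic energy at ωB97M-V/def2-TZVP//B3LYP-D3(BJ)/def2-SVP in the gas phase. The blind forecast of 43.0 kcal/mol for the barrier in electronic energy above the minimum at the reactant end of the path at ωB97M-V/def2-TZVP//B3LYP-D3(BJ)/def2-SVP in the gas phase was 18.9 kcal/mol too low.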